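Bonds to make in `Br/[CH:3]=[CH:8]/[CH:5]=[CH2:9].Brc1ccc(C[CH:2]=[O:6])cc1>>Brc1ccc(C[C@H:2]2[CH2:9][CH:5]=[CH:8][C@@H:3](Br)[O:6]2)cc1`: C9-C2 and C3-O6. On the drawn structures, C2-O6 drops to a single bond, C9-C5 drops to a single bond, C8-C3 drops to a single bond, and C5-C8 rises to a double bond. As drawn, from left to right, this step is a hetero-Diels-Alder reaction of a diene with a heterodienophile. Reading the product: O6, C2, C9, C5, C8 and C3 make up a six-membered ring, bromine stays on C3, and the bromophenyl arm stays on C2.

The saddle point and the minima on both sides were optimised at B3LYP-D3(BJ)/def2-SVP in gas phase, and every other level in these notes is a single point on those structures. The saddle point is endo, with the reacting atoms in a ring of six atoms. How high is the barrier at the geometry's own level, and what is the reaction energy there? What do the other levels give for these same structures, and how far does each barrier sit from the first value?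

To fix the convention: what follows is electronic energy at B3LYP-D3(BJ)/def2-SVP in the gas phase, with each barrier counted from the separated molecules, wherever nothing else is named. The calculation gives a barrier of 15.7 kcal/mol above the separated molecules, in electronic energy at B3LYP-D3(BJ)/def2-SVP in the gas phase. For the whole step, the two sides are separated by a reaction energy of -33.1 kcal/mol between the separate, relaxed molecules of the two sides, in electronic energy at B3LYP-D3(BJ)/def2-SVP in the gas phase.

Now one functional after another on the same basis set. The line opens with a barrier of 28.8 kcal/mol above the separated molecules, in electronic energy at B3LYP/def2-SVP//B3LYP-D3(BJ)/def2-SVP in the gas phase. That single point assigns the step a reaction energy of -24.0 kcal/mol between the separate, relaxed molecules of the two sides, in electronic energy at B3LYP/def2-SVP//B3LYP-D3(BJ)/def2-SVP in the gas phase. Going from B3LYP-D3(BJ)/def2-SVP to B3LYP/def2-SVP//B3LYP-D3(BJ)/def2-SVP, in electronic energy in the gas phase, raises the barrier, counted from the separated molecules, by 13.1 kcal/mol.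

Switching functional on this basis set brings a barrier of 19.3 kcal/mol above the separated molecules, in electronic energy at ωB97X-D/def2-SVP//B3LYP-D3(BJ)/def2-SVP in the gas phase. For the step as a whole, this level yields a reaction energy of -36.9 kcal/mol between the separate, relaxed molecules of the two sides, in electronic energy at ωB97X-D/def2-SVP//B3LYP-D3(BJ)/def2-SVP in the gas phase. Going from B3LYP-D3(BJ)/def2-SVP to ωB97X-D/def2-SVP//B3LYP-D3(BJ)/def2-SVP, in electronic energy in the gas phase, raises the barrier, counted from the separated molecules, by 3.6 kcal/mol.

Now the basis sets. Keeping that last functional and switching basis set brings a barrier of 23.1 kcal/mol above the separated molecules, in electronic energy at ωB97X-D/def2-TZVP//B3LYP-D3(BJ)/def2-SVP in the gas phase. Both sides of the step then stand apart by a reaction energy of -31.0 kcal/mol between the separate, relaxed molecules of the two sides, in electronic energy at ωB97X-D/def2-TZVP//B3LYP-D3(BJ)/def2-SVP in the gas phase. Going from B3LYP-D3(BJ)/def2-SVP to ωB97X-D/def2-TZVP//B3LYP-D3(BJ)/def2-SVP, in electronic energy in the gas phase, raises the barrier, counted from the separated molecules, by 7.4 kcal/mol.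

One question is left: what does a change of basis set give for the functional of the geometry's own level? The single point there brings a barrier of 14.8 kcal/mol above the separated molecules, in electronic energy at B3LYP-D3(BJ)/6-31G(d)//B3LYP-D3(BJ)/def2-SVP in the gas phase. Its value for the whole step is a reaction energy of -34.4 kcal/mol between the separate, relaxed molecules of the two sides, in electronic energy at B3LYP-D3(BJ)/6-31G(d)//B3LYP-D3(BJ)/def2-SVP in the gas phase. Going from B3LYP-D3(BJ)/def2-SVP to B3LYP-D3(BJ)/6-31G(d)//B3LYP-D3(BJ)/def2-SVP, in electronic energy in the gas phase, moves the barrier, counted from the separated molecules, by 0.9 kcal/mol: the two values count as about the same.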